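A: On seeing `C[O:4][C@H:8](N)[O:7][C:3]#N` the forecaster thought of a group transfer inside one molecule. It pictured the methoxy oxygen O4 leaving C8 for the cyanate carbon C3. O7 was expected to let go of C3 and stay on C8 as a carbonyl oxygen.

B: That much can be read off the drawing. The products are `N[CH:8]=[O:7]` and `C[O:4][C:3]#N`. O4-C3 forms, O7-C3 breaks, C8-O4 breaks, and C8, O4, C3 and O7 are the reacting atoms. What did the forecaster make of the substituents?

A: The forecaster reasoned that the amino group on C8 would push electrons toward that carbon as O4 departs. It thought that the loss of the methoxy group should therefore be easy. The forecaster argued that the cyano group would make C3 a willing acceptor for the incoming oxygen.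

B: And what would cost energy, in its view?

A: The forecaster judged that the four-centre arrangement would align the oxygen lone pair poorly with the cyanate carbon. It expected the barrier to pay for that.

B: How did it get from there to the look of the saddle point?

A: The forecaster assumed that push and pull would act in balance. It expected that neither the breaking C8-O4 bond nor the forming O4-C3 bond would run away from the other. Both distances should then be stretched to a like degree, and the transition state was expected to be central.

B: Then let us go through the calculation, geometry at the start. Is the ring there?

A: At the saddle point the reacting atoms form a ring of four atoms, and the vibrational analysis shows a single imaginary frequency of 559i cm-1. For the new bond, the optimised structure has an O4-C3 distance of 1.57 Å at the transition state. On that distance, the forecast of 1.90 Å for O4-C3 is 0.33 Å longer than the calculated value.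

B: Where does that bond end up?

A: The path closes with an O4-C3 distance of 1.28 Å at the product end of the path.

B: Now the bond from C8 to the methoxy oxygen.

A: It starts from a C8-O4 distance of 1.34 Å at the reactant end of the path, and the saddle point shows a C8-O4 distance of 1.86 Å at the transition state. The forecast of 1.95 Å for C8-O4 is 0.09 Å longer than the calculated value and counts as a hit.

B: The forecaster gave no figure for the third bond. What does the cyanate oxygen do?

A: The reactant minimum has an O7-C3 distance of 1.27 Å at the reactant end of the path. Further on, O7-C3 at the transition state, 1.49 Å, is shorter than O4-C3, 1.57 Å.

B: Lengths of different bonds are awkward to set side by side. Are there bond orders?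

A: Yes; a word on definitions: the bond orders are of Wiberg's kind, in the IAO basis and the charges are IAO charges, at B3LYP-D3(BJ)/def2-SVP. Bond by bond, O4-C3 has made 52% of its change in bond order at the transition state, and O7-C3 has made 40% of its change in bond order.

B: And C8-O4?

A: Here C8-O4 has made 64% of its change in bond order. The calculation also states that at the transition state, O7-C3 is less advanced than C8-O4.

B: Does C8-O7 take part at that point?

A: The analysis finds C8-O7 with a bond order of 1.13 at the transition state.

B: Which stretch carries the imaginary mode?

A: All three contribute: O4-C3 makes up 41% of the stretching of the three forming and breaking bonds in the imaginary mode, C8-O4 makes up 34% of the stretching of the three forming and breaking bonds in the imaginary mode, and O7-C3 makes up 25% of the stretching of the three forming and breaking bonds in the imaginary mode.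

B: And over the whole event?

A: Along the path the bonds change in one stage. Across the bonds, the three forming and breaking bonds have made 52% of their change in bond order on average at the transition state. As to where the saddle point lies, the blind forecast that the transition state would be central holds: the saddle point is central.

B: That leaves the energies. What is the convention?

A: Throughout, barriers are counted from the minimum at the reactant end of the path; unless something else is named they are given in electronic energy, in the gas phase, at ωB97M-V/def2-TZVP//B3LYP-D3(BJ)/def2-SVP. The two ends of the path are linked by a -8.5 kcal/mol reaction energy in electronic energy between the minima at the two ends of the path at ωB97M-V/def2-TZVP//B3LYP-D3(BJ)/def2-SVP in the gas phase.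

B: How high is the climb, and does it depend on the functional?

A: The geometry level itself yields a 52.3 kcal/mol barrier in electronic energy above the minimum at the reactant end of the path at B3LYP-D3(BJ)/def2-SVP in the gas phase. A second functional returns a 57.0 kcal/mol barrier in electronic energy above the minimum at the reactant end of the path at M06-2X/def2-TZVP//B3LYP-D3(BJ)/def2-SVP in the gas phase. The reference treatment arrives at a 54.4 kcal/mol barrier in electronic energy above the minimum at the reactant end of the path at ωB97M-V/def2-TZVP//B3LYP-D3(BJ)/def2-SVP in the gas phase.

B: And against that value?

A: For the height, the blind forecast of 34.0 kcal/mol for the barrier in electronic energy above the minimum at the reactant end of the path at ωB97M-V/def2-TZVP//B3LYP-D3(BJ)/def2-SVP in the gas phase lies 20.4 kcal/mol under the calculated value.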